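How does this step turn one molecule into the other, `CC(C)(C)c1cccc[c:4]1[O:2][C:6](C)=[S:3]>>CC(C)(C)c1cccc[c:4]1[S:3][C:6](C)=[O:2]`, and how far does its computed barrier depend on the method used?

C4-S3 has to form and C4-O2 has to break. As drawn, from left to right, this step is a 1,3 shift of an aryl group from oxygen to sulfur in O-aryl thiono compounds.

Let us read the reactant from the ring outward. C4 is a carbon of a benzene ring, and it carries O2. The ring carbon next to C4 carries a tert-butyl group, which places that group ortho to the reacting carbon. O2 links C4 to C6, and C6 carries a methyl group and a double bond to S3. S3 is a terminal atom, bonded to C6 alone. The chain O2, C6, S3 therefore has the aryl group at its oxygen end.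

In the product, S3 bears the aryl group through C4, and O2 is the terminal atom. O2-C6 rises to a double bond and C6-S3 drops to a single bond. C6 now links S3 to the methyl group and carries the carbonyl oxygen O2.

Gas phase, electronic energies, barriers from the reactant at its lowest located minimum; the geometries come from B3LYP-D3(BJ)/def2-SVP. From M06-2X/def2-TZVP to ωB97M-V/def2-TZVP this step's barrier goes from 48.9 kcal/mol to 46.1 kcal/mol: by -2.8 kcal/mol. Computed alike, 253 steps of its class show a median move of -2.6 kcal/mol; eight of ten are found in the span from -2.8 kcal/mol to -2.4 kcal/mol: this step lies at the lower edge of that span. Take what M06-2X/def2-TZVP gives for the barrier of a next step computed alike, add the class's median, and the result estimates the ωB97M-V/def2-TZVP barrier within an allowance of 0.2 kcal/mol: eight of ten or more of the steps counted came within the allowance. Taken as it is, this step's barrier at M06-2X/def2-TZVP misses the one at ωB97M-V/def2-TZVP by 2.8 kcal/mol; with the median added it reads 46.3 kcal/mol and misses by 0.2 kcal/mol: within the allowance. This step is itself among the 253 steps counted.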